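Start with what the drawings alone allow. The reactant is `C[O:6][C:2](C)(C)[CH2:1][NH2:5]`, the product `C[O:6][CH2:1][C:2](C)(C)[NH2:5]`. In the reactant, O6 of the methoxy group sits on C2, the carbon that also bears two methyl groups, and N5 of the amino group sits on the neighbouring methylene carbon C1. In the product the two groups have changed places. So C2-O6 breaks and C1-N5 breaks, while C2-N5 forms and C1-O6 forms. The atoms C1, C2, N5 and O6 are the four reacting atoms, and at the transition state they form a ring of four atoms.

What can be said about such a swap when nothing is at hand for this molecule itself? One needs a set of related reactions, and one needs to know what makes them related.

The class is defined by the bonds that form and break (C2-N5 and C1-O6 form, and C2-O6 and C1-N5 break), by one reactant molecule and by the RGD1 data set, computed anew at B3LYP-D3(BJ)/def2-SVP; nothing else is shared by rule. The numbers of the class are counted over the 52 reactions of this class from the RGD1 data set that we have computed anew, each with a path of our own that joins its two ends.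

Geometry comes before energy. How far apart are the oxygen and its two carbons at the saddle points of that set? The count yields a median C1-O6 length of 2.27 Å at the transition states of the class and a median C2-O6 length of 2.32 Å. And the nitrogen bond that has to go? For it there is a median C1-N5 length of 1.68 Å.

What are such medians worth for this molecule? Bond by bond, beginning with the nitrogen: the class card's estimate of 1.69 Å for C2-N5 at the transition state, made without this reaction, came out exactly right, and the class card's estimate of 1.68 Å for C1-N5 at the transition state, made without this reaction, came out 0.10 Å too long. For the oxygen, the class card's estimate of 2.27 Å for C1-O6 at the transition state, made without this reaction, came out 0.02 Å too short, and the class card's estimate of 2.32 Å for C2-O6 at the transition state, made without this reaction, came out 0.06 Å too short. The optimised saddle point itself has 1.69 Å for C2-N5 and 2.29 Å for C1-O6 and 2.38 Å for C2-O6 and 1.58 Å for C1-N5 at the transition state.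

Which of the two oxygen distances is the greater one here? In the optimised structure, C1-O6 at the transition state, 2.29 Å, is shorter than C2-O6, 2.38 Å. Lengths of unlike bonds are awkward to set side by side, and a second yardstick is needed: by bond order is meant the Wiberg bond order in the IAO basis, at B3LYP-D3(BJ)/def2-SVP. On that yardstick, at the transition state, C2-N5 is less advanced than C2-O6, and at the transition state, C2-N5 is further along than C1-N5. For the two bonds to oxygen, C2-O6 is further along than C1-O6 at the transition state. Where on the path does the saddle point lie? On this point, the transition state is central.

Now the energies, and with them the question of what is being counted. Throughout, the level is ωB97M-V/def2-TZVP//B3LYP-D3(BJ)/def2-SVP in the gas phase and the energies are given in electronic energy, unless something else is named; a barrier is counted from the minimum at the reactant end of the path.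

What height does the set offer as an anchor? It has a median barrier of the class of 80.5 kcal/mol in electronic energy above the minimum at the reactant end of the path. How wide is the upper spread? The same count has a 90th-percentile barrier of the class of 88.6 kcal/mol. Does the swap pay or cost energy across the set? There is a median reaction energy of the class of 0.1 kcal/mol in electronic energy.

What does this yield for the molecule in question, with its own result kept out? Here the class card's estimate of 80.3 kcal/mol for the barrier in electronic energy above the minimum at the reactant end of the path at ωB97M-V/def2-TZVP//B3LYP-D3(BJ)/def2-SVP in the gas phase, made without this reaction, came out 0.9 kcal/mol too low. How trustworthy is that way of estimating across the set? The test yields a mean absolute error of 4.8 kcal/mol for the card's own estimate of the barrier in electronic energy (the median of the other members), each member left out in turn.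

Last, the molecule's own values. Between its two ends the calculation finds a reaction energy of -1.8 kcal/mol in electronic energy between the minima at the two ends of the path at ωB97M-V/def2-TZVP//B3LYP-D3(BJ)/def2-SVP in the gas phase. The climb to its saddle point comes out as a barrier of 81.2 kcal/mol in electronic energy above the minimum at the reactant end of the path at ωB97M-V/def2-TZVP//B3LYP-D3(BJ)/def2-SVP in the gas phase.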